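`N[N:3](O)[C:1](=O)[O:2][CH3:5]`

Notes to self on the bookkeeping: C5-N3 forms, C5-O2 breaks, N3-C1 breaks. The drawn structures also show C1-O2 going from a single bond in the reactant to a double bond in the carbon dioxide that leaves.

The reactant is `COC(=O)N(N)O`, with labels `N[N:3](O)[C:1](=O)[O:2][CH3:5]`. The methyl carbon C5 hangs on the ester oxygen O2, O2 is bonded to the carbonyl carbon C1, and C1 is bonded to N3, the nitrogen that also bears an amino group and a hydroxyl group. The products are `[CH3:5][N:3](N)O` and `O=[C:1]=[O:2]`. So the methyl group hands over from O2 to N3 while the fragment made of C1, O2 and the carbonyl oxygen is cut out of the chain. At the saddle point the reacting atoms C5, O2, C1 and N3 form a ring of four atoms.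

The saddle point and the minima on both sides were optimised at B3LYP-D3(BJ)/def2-SVP; every other level is a single point on those geometries.

Questions for later: how high is the barrier for this methyl hand-over? What does each level give for it? How far does the number differ from that of the geometry's own level?

Convention before any energy: barriers are counted from the minimum at the reactant end of the path; unless something else is named they are given in electronic energy, in the gas phase, at B3LYP-D3(BJ)/def2-SVP.

Barriers, level by level: the barrier in electronic energy above the minimum at the reactant end of the path in the gas phase, always with the saddle point and the minima on both sides as optimised at B3LYP-D3(BJ)/def2-SVP, comes to 57.1 kcal/mol at B3LYP-D3(BJ)/def2-SVP, 63.2 kcal/mol at M06-2X/def2-TZVP and 59.3 kcal/mol at ωB97M-V/def2-TZVP.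

Reaction energies next. For the geometry's own level I have a reaction energy in electronic energy between the minima at the two ends of the path at B3LYP-D3(BJ)/def2-SVP in the gas phase that comes to -23.5 kcal/mol. The next single point yields a reaction energy in electronic energy between the minima at the two ends of the path at M06-2X/def2-TZVP//B3LYP-D3(BJ)/def2-SVP in the gas phase that comes to -23.7 kcal/mol. The remaining one yields a reaction energy in electronic energy between the minima at the two ends of the path at ωB97M-V/def2-TZVP//B3LYP-D3(BJ)/def2-SVP in the gas phase that comes to -25.1 kcal/mol.

Now the shifts against the geometry's own level, same order. In electronic energy in the gas phase, the change from B3LYP-D3(BJ)/def2-SVP to M06-2X/def2-TZVP//B3LYP-D3(BJ)/def2-SVP raises the barrier, counted from the minimum at the reactant end of the path, by 6.1 kcal/mol. In electronic energy in the gas phase, the change from B3LYP-D3(BJ)/def2-SVP to ωB97M-V/def2-TZVP//B3LYP-D3(BJ)/def2-SVP raises the barrier, counted from the minimum at the reactant end of the path, by 2.2 kcal/mol.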